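`CC(=O)N[C@H]1C[C@@H:9]2[N:4]=[N:6][C@@:7]1(C)[N:3]=[N:5]2`

Start with what sits on the reacting atoms: C7 carries a methyl group, C9 carries a hydrogen, and the ring carbon beside C7 bears an acetamide group, with a methylene between that carbon and C9. Here is the step as drawn: `CC(=O)N[C@H]1C[C@@H:9]2[N:4]=[N:6][C@@:7]1(C)[N:3]=[N:5]2>>CC(=O)N[C@H]1C[CH:9]=[N:4][N:6]=[C:7]1C.[N:5]#[N:3]`. The step drawn here, read from left to right, is a retro-Diels-Alder loss of dinitrogen from the bicyclic adduct of an azine and an alkene.

Which bonds change? C7-N3 breaks and N5-C9 breaks, so N3 and N5 leave as dinitrogen. C7-N6 rises to a double bond, C9-N4 rises to a double bond, and N4-N6 drops to a single bond.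

What would you predict from the drawing alone? The forecaster reasoned that the strong triple bond of the departing dinitrogen would bring a large stabilization. It also expected the bicyclic reactant to gain from opening to what it mistook for a flat, conjugated ring, though that ring is puckered at its saturated carbons and conjugated only along its diazadiene unit. Such a step should have a low barrier and a strongly negative reaction energy.

How high is the climb, then? What follows is electronic energy at ωB97M-V/def2-TZVP on geometries from B3LYP-D3(BJ)/def2-SVP in the gas phase wherever nothing else is named, with each barrier counted from the reactant at its lowest located minimum. The calculation arrives at a 12.6 kcal/mol barrier in electronic energy above the reactant at its lowest located minimum at ωB97M-V/def2-TZVP//B3LYP-D3(BJ)/def2-SVP in the gas phase. The blind forecast of 12.0 kcal/mol for the barrier in electronic energy above the reactant at its lowest located minimum at ωB97M-V/def2-TZVP//B3LYP-D3(BJ)/def2-SVP in the gas phase was 0.6 kcal/mol too low, which counts as a hit.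

Now go through the other kinds of energy, one at a time. Next in line is a 10.8 kcal/mol barrier in electronic energy with zero-point energy above the reactant at its lowest located minimum at ωB97M-V/def2-TZVP//B3LYP-D3(BJ)/def2-SVP in the gas phase. After that you meet an 11.0 kcal/mol barrier in enthalpy above the reactant at its lowest located minimum at ωB97M-V/def2-TZVP//B3LYP-D3(BJ)/def2-SVP in the gas phase. The thermal picture is completed by a 10.7 kcal/mol barrier in free energy (harmonic, 1 atm) above the reactant at its lowest located minimum at ωB97M-V/def2-TZVP//B3LYP-D3(BJ)/def2-SVP in the gas phase. And what of the soft vibrations? Their separate treatment leaves you with a 10.6 kcal/mol barrier in free energy (low modes after Grimme, 1 atm) above the reactant at its lowest located minimum at ωB97M-V/def2-TZVP//B3LYP-D3(BJ)/def2-SVP in the gas phase.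

One convention remains. The standard state of a free energy for a dissolved species is a set molar concentration, where a gas has a set pressure. On that footing the step has a 10.7 kcal/mol barrier in free energy (harmonic, 1 M) above the reactant at its lowest located minimum at ωB97M-V/def2-TZVP//B3LYP-D3(BJ)/def2-SVP in the gas phase. Its partner is a 10.6 kcal/mol barrier in free energy (low modes after Grimme, 1 M) above the reactant at its lowest located minimum at ωB97M-V/def2-TZVP//B3LYP-D3(BJ)/def2-SVP in the gas phase.

Where does the step lead? The calculation closes with a -36.6 kcal/mol reaction energy in electronic energy between the minima at the two ends of the path at ωB97M-V/def2-TZVP//B3LYP-D3(BJ)/def2-SVP in the gas phase. Beside it stands a -34.4 kcal/mol reaction energy in electronic energy between the minima at the two ends of the path at B3LYP-D3(BJ)/def2-SVP in the gas phase. Then comes a -35.4 kcal/mol reaction energy in electronic energy between the separate, relaxed molecules of the two sides at ωB97M-V/def2-TZVP//B3LYP-D3(BJ)/def2-SVP in the gas phase. The blind forecast of -48.0 kcal/mol for the reaction energy in electronic energy between the separate, relaxed molecules of the two sides at ωB97M-V/def2-TZVP//B3LYP-D3(BJ)/def2-SVP in the gas phase was 12.6 kcal/mol too low.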